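Look at `COB(OC)[C@@H:3]1[O:8][O:6][O:5][C@H:7]1C>>C/[CH:7]=[O+:5]\[O-:6].COB(OC)[CH:3]=[O:8]` and name the bonds that have to be made and broken: C7-C3 breaks and O6-O8 breaks. As drawn, from left to right, this step is a cycloreversion of a primary ozonide to a carbonyl oxide and a carbonyl compound. What do you have on the left? You have one molecule, `COB(OC)[C@@H:3]1[O:8][O:6][O:5][C@H:7]1C`, with a five-membered ring of C3, O8, O6, O5 and C7: two carbons joined to each other and a chain of three oxygens between them. What sits on those two carbons? C3 carries a hydrogen and a boron atom, and that boron bears two methoxy groups; C7 carries a hydrogen and a methyl group. And what do you get on the right? Cut the two bonds and the ring opens into two molecules. In `C/[CH:7]=[O+:5]\[O-:6]` you have the open chain C7, O5, O6: C7-O5 rises to a double bond, O5 carries the formal positive charge and O6 the formal negative charge. The other product, `COB(OC)[CH:3]=[O:8]`, is neutral: O8-C3 rises to a double bond, and the boron atom stands directly on that carbonyl carbon. As its zero a barrier has the reactant at its lowest located minimum; all barriers rest on electronic energies from B3LYP-D3(BJ)/def2-SVP; no structure was relaxed in a solvent model: each such model acts on the gas-phase geometries as they are. In the gas phase this step's barrier is 16.5 kcal/mol; in a conductor-like polarizable continuum model of toluene it is 15.3 kcal/mol: the change of medium shifts the barrier by -1.2 kcal/mol. Across the 32 steps counted in this class, a median shift of -1.6 kcal/mol is found, and a span of -1.8 kcal/mol to -1.2 kcal/mol for eight of ten; this step is one of the counted; it lies at the upper edge of that span. Where a further step of this class comes in, to get the barrier in the conductor-like model of toluene, take 1.6 kcal/mol off the one in the gas phase; the margin that goes with the estimate is 0.4 kcal/mol, the farthest that the span runs from its median; the margin speaks of the shift alone and leaves open whether the continuum model is right. Worked through for this step, 16.5 kcal/mol less 1.6 kcal/mol equals 14.9 kcal/mol; the barrier computed in the conductor-like model of toluene is 15.3 kcal/mol, so that 0.4 kcal/mol lies between the two, inside the margin; had nothing been taken off, 1.2 kcal/mol would lie between the two.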